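`N#Cc1cccc([N:2]=[N+:9]=[N-:3])c1.CO[C:6](C)=[CH2:5]`

How high is the barrier of this step, when every setting seems to give it another number?

Let us take it slowly and begin with the bonds. Two bonds have to be made, N2-C5 and N3-C6, as `N#Cc1cccc([N:2]=[N+:9]=[N-:3])c1.CO[C:6](C)=[CH2:5]>>CO[C@@:6]1(C)[N:3]=[N:9][N:2](c2cccc(C#N)c2)[CH2:5]1` shows. No bond is drawn as breaking outright. C5-C6 drops to a single bond. N2-N9 drops to a single bond. Now look at the atoms involved. N2 carries the benzene ring with the cyano group, and N9 stands between N2 and N3. In the azide, N9 bears a formal positive charge and N3 a formal negative one; the product has no formal charges. C5 is a methylene end, and C6 carries the methoxy group and the methyl group. The product holds a ring of five atoms: N2, N9, N3, C6 and C5.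

As drawn, from left to right, this step is a 1,3-dipolar cycloaddition of an azide to an alkene.

Two questions are open. How high does the saddle point of this step stand above its starting point? And what happens to that height when we change the way we count it, while the saddle point stays where it is?

The setting, unless another is named: electronic energy, ωB97M-V/def2-TZVP//B3LYP-D3(BJ)/def2-SVP, the gas phase, with a barrier measured from the separated molecules. Counted this way, the step has a barrier of 26.5 kcal/mol at ωB97M-V/def2-TZVP//B3LYP-D3(BJ)/def2-SVP in the gas phase, in electronic energy, above the separated molecules.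

Now walk through the kinds of energy, one at a time. With the zero-point energy included, the step has a barrier of 27.2 kcal/mol at ωB97M-V/def2-TZVP//B3LYP-D3(BJ)/def2-SVP in the gas phase, in electronic energy with zero-point energy, above the separated molecules. Enthalpy comes next, with a barrier of 26.9 kcal/mol at ωB97M-V/def2-TZVP//B3LYP-D3(BJ)/def2-SVP in the gas phase, in enthalpy, above the separated molecules. For free energy, the calculation finds a barrier of 39.6 kcal/mol at ωB97M-V/def2-TZVP//B3LYP-D3(BJ)/def2-SVP in the gas phase, in free energy (harmonic, 1 atm), above the separated molecules. Seen as a shift on the geometry's own level, going from electronic energy to free energy (harmonic, 1 atm) at B3LYP-D3(BJ)/def2-SVP in the gas phase raises the barrier, counted from the separated molecules, by 13.1 kcal/mol. The low modes can be handled another way, and that treatment yields a barrier of 40.8 kcal/mol at ωB97M-V/def2-TZVP//B3LYP-D3(BJ)/def2-SVP in the gas phase, in free energy (low modes after Grimme, 1 atm), above the separated molecules.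

A standard state is the fixed concentration of each dissolved species to which a free energy refers. Change that reference, and the harmonic treatment yields a barrier of 37.7 kcal/mol at ωB97M-V/def2-TZVP//B3LYP-D3(BJ)/def2-SVP in the gas phase, in free energy (harmonic, 1 M), above the separated molecules. The treatment of the low modes after Grimme, under that same reference, comes out with a barrier of 38.9 kcal/mol at ωB97M-V/def2-TZVP//B3LYP-D3(BJ)/def2-SVP in the gas phase, in free energy (low modes after Grimme, 1 M), above the separated molecules.

Next, keep the geometries as they are and change the level of theory. Here they stand side by side: on the geometries optimised at B3LYP-D3(BJ)/def2-SVP, the saddle point's and those of the minima on both sides, the barrier in electronic energy above the separated molecules in the gas phase comes to 19.3 kcal/mol at B3LYP-D3(BJ)/def2-SVP, 23.0 kcal/mol at B3LYP-D3(BJ)/def2-TZVP, 25.4 kcal/mol at M06-2X/6-311+G(d,p), 25.0 kcal/mol at ωB97X-D/6-311+G(d,p) and 26.5 kcal/mol at ωB97M-V/def2-TZVP. Now take each change in turn, starting from the level of the geometry. To begin with, in electronic energy in the gas phase, the change from B3LYP-D3(BJ)/def2-SVP to B3LYP-D3(BJ)/def2-TZVP//B3LYP-D3(BJ)/def2-SVP raises the barrier, counted from the separated molecules, by 3.7 kcal/mol. Then, in electronic energy in the gas phase, the change from B3LYP-D3(BJ)/def2-SVP to M06-2X/6-311+G(d,p)//B3LYP-D3(BJ)/def2-SVP raises the barrier, counted from the separated molecules, by 6.1 kcal/mol. Finally, in electronic energy in the gas phase, the change from B3LYP-D3(BJ)/def2-SVP to ωB97X-D/6-311+G(d,p)//B3LYP-D3(BJ)/def2-SVP raises the barrier, counted from the separated molecules, by 5.7 kcal/mol.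

Where does the step lead?

The step has a reaction energy of -26.1 kcal/mol at ωB97M-V/def2-TZVP//B3LYP-D3(BJ)/def2-SVP in the gas phase, in electronic energy, between the minima at the two ends of the path.

It also has a reaction energy of -20.6 kcal/mol at B3LYP-D3(BJ)/def2-SVP in the gas phase, in electronic energy, between the minima at the two ends of the path.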